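`[F:8][C:1][F:6].c1ccc(O[C:5]#[C:3]c2ccccc2)cc1`

Notes on this one. Bonds to make: C1-C5 and C1-C3, two new bonds, both at the same carbon, in `[F:8][C:1][F:6].c1ccc(O[C:5]#[C:3]c2ccccc2)cc1>>c1ccc(O[C:5]2=[C:3](c3ccccc3)[C@@:1]2([F:8])[F:6])cc1`. Bonds to break outright: none. C5-C3 stays a bond on both sides of the arrow and drops from the triple bond of the alkyne to the double bond of the product. C1-F6 and F8-C1 are drawn as single bonds on both sides.

Left side of the arrow. One partner is difluorocarbene, `[F:8][C:1][F:6]`: C1 carries F6 and F8, and those two fluorines are its only neighbours as drawn. The other partner, `[C:5](#[C:3]c1ccccc1)Oc1ccccc1`, is an alkyne with two different ends. C5 bears an oxygen, and that oxygen carries a phenyl group; C3 bears a phenyl group directly.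

Right side of the arrow: `[F:8][C:1]1([F:6])[C:5](Oc2ccccc2)=[C:3]1c1ccccc1`. Counting neighbours is the quickest check. C1 goes from two to four: F8, F6, C3 and C5. C5 goes from two to three: the oxygen, C3 and C1. C3 also goes from two to three: its phenyl carbon, C5 and C1.

The product holds a three-membered carbon ring, a cyclopropene, with both fluorines on its saturated corner. Its double bond carries the phenoxy group at one end and the phenyl group at the other. Both six-membered phenyl rings appear unchanged on the two sides of the arrow, and no atom bears a formal charge on either side. Two partners go in, one molecule comes out.

How high is the barrier to this addition?

No structure was relaxed in a solvent: each number there rests on single points at the gas-phase geometries and is set against the gas phase; energies are electronic, at B3LYP-D3(BJ)/def2-SVP, the barrier counted from the complex of the two partners; 0.5 kcal/mol or less counts as about the same.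

For the addition of C1 to the alkyne, the calculation finds a barrier of 2.9 kcal/mol in the gas phase.

With the conductor-like model, acetonitrile raises the barrier by 0.1 kcal/mol; toluene raises it by 0.1 kcal/mol: both count as about the same as in the gas phase.

With SMD, acetonitrile lowers the barrier by 0.6 kcal/mol; toluene lowers it by 0.8 kcal/mol.

C3 keeps its phenyl group in the product, and C5 keeps its oxygen.

For toluene SMD leaves the barrier 0.9 kcal/mol below the conductor-like model's, the larger of the two gaps between the models.

By charge is meant the IAO charge.

The labelled atoms are C1, the carbene carbon, with its fluorines F6 and F8, and C3 and C5, the two alkyne carbons; C1-C5 and C1-C3 form at C1, and C5-C3 drops to a double bond.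

Signs aside, the labelled atoms bear about as much charge at the transition state as at the reactant end of the path.

Of every 100 steps computed alike whose labelled atoms bear about as much charge, signs aside, at the transition state, acetonitrile in the conductor-like model lowers the barrier in 46, leaves it about the same in 36 and raises it in 18: this step is one of the 36 with about the same barrier; in SMD acetonitrile lowers this step's barrier.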